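How high is the barrier of `C[C@@:5](c1ccc(O)cc1)([CH2:1][CH:6]=[CH2:8])[CH:7]=[CH2:4]>>C/[C:5](c1ccc(O)cc1)=[CH:7]/[CH2:4][CH2:8][CH:6]=[CH2:1]`, and how much does that number change from one level of theory to another?

Let us start with the bonds. C8-C4 forms and C1-C5 breaks. Read the labels along the chain: C8 and C4 are the terminal carbons of the two alkene units, and C5 carries a methyl group and the ring with the hydroxyl group. In the same step, C6-C1 rises to a double bond and C5-C7 rises to a double bond, while C8-C6 drops to a single bond and C7-C4 drops to a single bond. As drawn, from left to right, this step is a Cope rearrangement. At the saddle point, the reacting atoms C1, C5, C7, C4, C8 and C6 form a ring of six atoms, in a chair shape.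

The saddle point and the minima on both sides were optimised at B3LYP-D3(BJ)/def2-SVP in gas phase, and each of the other levels is a single point on those geometries. That leaves three questions. How high is the barrier at the geometry's own level? What do the single points give? How far does each one stand from the geometry's own level?

Before any energy, a word on the convention: unless something else is named, barriers are counted from the reactant at its lowest located minimum and given in electronic energy, in the gas phase, at B3LYP-D3(BJ)/def2-SVP. The step has a barrier of 30.5 kcal/mol in electronic energy above the reactant at its lowest located minimum at B3LYP-D3(BJ)/def2-SVP in the gas phase. The single point with the other basis set gives a barrier of 29.7 kcal/mol in electronic energy above the reactant at its lowest located minimum at B3LYP-D3(BJ)/6-31G(d)//B3LYP-D3(BJ)/def2-SVP in the gas phase. The remaining single point comes to a barrier of 37.7 kcal/mol in electronic energy above the reactant at its lowest located minimum at ωB97X-D/def2-TZVP//B3LYP-D3(BJ)/def2-SVP in the gas phase.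

What about the product, set against the reactant? At the geometry's own level, the step has a -6.0 kcal/mol reaction energy in electronic energy between the reactant and the product, each at its lowest located minimum at B3LYP-D3(BJ)/def2-SVP in the gas phase. The next single point yields a -6.7 kcal/mol reaction energy in electronic energy between the reactant and the product, each at its lowest located minimum at B3LYP-D3(BJ)/6-31G(d)//B3LYP-D3(BJ)/def2-SVP in the gas phase. The remaining one yields a -5.5 kcal/mol reaction energy in electronic energy between the reactant and the product, each at its lowest located minimum at ωB97X-D/def2-TZVP//B3LYP-D3(BJ)/def2-SVP in the gas phase.

Now return to the barrier, and take the shifts in the order we used above. With B3LYP-D3(BJ)/def2-SVP as the reference, B3LYP-D3(BJ)/6-31G(d)//B3LYP-D3(BJ)/def2-SVP moves the barrier, counted from the reactant at its lowest located minimum, by no more than 0.8 kcal/mol, in electronic energy in the gas phase: the two values count as about the same. For the remaining level, with B3LYP-D3(BJ)/def2-SVP as the reference, ωB97X-D/def2-TZVP//B3LYP-D3(BJ)/def2-SVP gives a barrier, counted from the reactant at its lowest located minimum, that is 7.2 kcal/mol higher, in electronic energy in the gas phase.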